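Read the groups around the reacting atoms off the drawing: `c1cccc(c1)CNC(=O)[C@H](c1c[n:7]ccn1)NC(C)=O.C[CH2:9][Br:6]>>[CH2:9]([n+:7]1ccnc([C@@H](C(NCc2ccccc2)=O)NC(C)=O)c1)C.[Br-:6]`. What sits next to N7? It is a ring nitrogen of a six-membered ring, and its two ring neighbours are carbons that each carry a hydrogen. The second ring nitrogen stands across the ring from N7. The side chain, with its acetamido group and its benzyl amide group, hangs on a ring carbon one atom removed from N7. What sits on C9? It is the methylene carbon of the bromoethane, and it carries a methyl group and the bromine Br6. Two bonds change: N7-C9 forms and C9-Br6 breaks.

As drawn, the step is a substitution of halide by a pyridine-type nitrogen.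

What should you expect from these structures? The forecaster reasoned that two neutral partners give a separated pair of charges here, and that this should push the barrier up. It reasoned that the second ring nitrogen and the side chain should make N7 a poor nucleophile. The forecaster thought that the amide hydrogens might reach the leaving bromide, and that this contact would pull the barrier down again. To the forecaster, a weak nucleophile should give a late geometry. It expected C9-Br6 to be strongly stretched and N7-C9 to be noticeably longer than in the product.

Now the saddle point. How long are the two bonds there? In the calculation it shows 1.95 Å for N7-C9 and 2.56 Å for C9-Br6 at the saddle. The guess of 2.02 Å for N7-C9 turned out 0.07 Å too long. The forecast of 2.55 Å for C9-Br6 was 0.01 Å too short. For comparison, the reactant side has C9-Br6 of length 1.96 Å in the path's first minimum, and the product side has N7-C9 at 1.49 Å at the path's end.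

Bond orders (Wiberg) and charges stem from GFN2-xTB. How far has each bond changed at the saddle point? You find a bond order of 0.38 for N7-C9 in the transition state and a bond order of 0.48 for C9-Br6. Which partner gives electrons? The substrate has given up charge at the saddle point, and the bromoethane has taken up charge at the saddle point.

How large is the barrier? Energies and geometries were computed with OrbMol v2 (a neural network potential). Gas-phase electronic energy is meant, counted from the partners' complex, except where stated. The calculation arrives at a 32.9 kcal/mol barrier. The blind forecast of 31.0 kcal/mol for the barrier lay 1.9 kcal/mol too low. The barrier comes from a single initial conformer. The potential aims to copy ωB97M-V in def2-TZVPD.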